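Sulfone pair, notes to self. Both reactants are five-membered rings, `C[C@H:5]1[CH:7]=[C:6](c2cccc(C#N)c2)[CH2:4][S:1]1(=O)=O` and `C[C@H:5]1[CH:7]=[C:6](C2CCC2)[CH2:4][S:1]1(=O)=O`. S1 carries its two oxygens and sits between C4 and C5, C4 is a plain methylene, C5 bears the methyl group, and C6 is doubly bonded to C7. Both C5-S1 and C4-S1 break, sulfur dioxide leaves, C5-C7 and C6-C4 rise to double bonds, and C7-C6 drops to a single bond. So the ring opens into a diene with C6 as an inner carbon.

The one change is the group on C6: a 3-cyanophenyl ring in one member, a cyclobutyl ring in the other. C6 holds no bond to sulfur. It stands next to C4, which loses its bond to S1, and both of its ring bonds change order.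

The forecaster pictured the diene taking shape at the transition state as an electron system that would spread onto the aryl ring. It reasoned that this delocalisation would be available to the 3-cyanophenyl member more at the transition state than in the reactant. The forecaster assumed that the meta cyano group would not interfere. The forecaster expected the saturated cyclobutyl ring to offer no such delocalisation. The forecaster concluded that the 3-cyanophenyl member would have the lower barrier, with the gap limited by the conjugation its ring would already have in the reactant.

Barriers are counted from the reactant at its lowest located minimum; unless something else is named they are given in electronic energy, in the gas phase, at ωB97M-V/def2-TZVP//B3LYP-D3(BJ)/def2-SVP. The blind forecast that the 3-cyanophenyl member would have the lower barrier holds: the barrier in electronic energy above the reactant at its lowest located minimum at ωB97M-V/def2-TZVP//B3LYP-D3(BJ)/def2-SVP in the gas phase for the 3-cyanophenyl member, 31.9 kcal/mol, is lower than that for the cyclobutyl member, 34.5 kcal/mol. On the size of the difference, the blind forecast of 1.5 kcal/mol for the gap by which the 3-cyanophenyl member would lie below the other, both barriers taken in electronic energy above the reactant at its lowest located minimum at ωB97M-V/def2-TZVP//B3LYP-D3(BJ)/def2-SVP in the gas phase, came out 1.1 kcal/mol too small, which counts as a hit. From one member to the other, the barrier in electronic energy above the reactant at its lowest located minimum at ωB97M-V/def2-TZVP//B3LYP-D3(BJ)/def2-SVP in the gas phase of the 3-cyanophenyl member lies 2.6 kcal/mol below that of the cyclobutyl member.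

Now each transition state. Charges are IAO charges and bond orders are Wiberg bond orders in the IAO basis, at B3LYP-D3(BJ)/def2-SVP. The varied group stands on C6, and C4 is its neighbour on the breaking side. The question there is how C4-S1 stands against C5-S1. C5-S1 is further along than C4-S1 at the transition state of the 3-cyanophenyl member, and C5-S1 is further along than C4-S1 at the transition state of the cyclobutyl member. Along the path, the transition state is central in both members. On the remaining measures, the two members are about the same in the mean share of their change in bond order that the two breaking bonds have made, the charge on C5, the charge on C4 and the synchronicity, all at the transition state.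

Next the sulfur atom that is leaving. The calculation has S1 with a charge of 1.52 e at the transition state of the 3-cyanophenyl member, beside S1 with a charge of 1.50 e at the transition state of the cyclobutyl member.

Then the end of the step, with the diene `C=C(/C=C/C)c1cccc(C#N)c1` or `C=C(/C=C/C)C1CCC1` apart from sulfur dioxide. The reaction energy in electronic energy between the separate, relaxed molecules of the two sides at ωB97M-V/def2-TZVP//B3LYP-D3(BJ)/def2-SVP in the gas phase for the 3-cyanophenyl member, 17.2 kcal/mol, is lower than that for the cyclobutyl member, 18.8 kcal/mol.

One final comparison, for my own later use. The barrier in electronic energy above the reactant at its lowest located minimum at B3LYP-D3(BJ)/def2-SVP in the gas phase for the cyclobutyl member, 19.7 kcal/mol, and that for the 3-cyanophenyl member, 18.9 kcal/mol, are about the same.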